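The ring of atoms in which the bonds change is the one that closes in this reaction: `COC(=O)[CH:6]=[N+:3]=[N-:5].c1cc(C[C:2]#[CH:7])co1>>COC(=O)[C@@H:6]1[N:3]=[N:5][C:2](Cc2ccoc2)=[CH:7]1`. The step drawn here, read from left to right, is a 1,3-dipolar cycloaddition of a diazo compound to an alkyne. On the left stand two molecules. The diazo compound is a methyl ester: C6 carries one hydrogen and the ester group, and a double bond joins it to N3. N3, with a formal positive charge, is joined by a further double bond to the end nitrogen N5, with a formal negative charge. The alkyne has its triple bond between C7 and C2. C7 is the terminal carbon and carries one hydrogen; C2 carries a methylene group that links it to a furan ring. On the right stands one molecule, a five-membered ring of C6, N3, N5, C2 and C7 with its two nitrogens adjacent and no formal charge on any atom. Two bonds form: C6-C7 joins the ester-bearing carbon to the terminal alkyne carbon, and N5-C2 joins the end nitrogen to the carbon that carries the methylene group. C6-N3 drops to a single bond. C7-C2 is a triple bond on the left and a double bond on the right. C6, with four single bonds in the product, is a stereocentre, and the product is drawn as one of its two mirror forms. In this class two molecules become one; both reaction energies are taken between the separate, relaxed molecules of the two sides, the reactant side's energy being taken off the product side's; the level is B3LYP-D3(BJ)/def2-SVP in the gas phase, for geometries and harmonic frequencies too. This step's reaction energy is -47.3 kcal/mol in electronic energy and -42.8 kcal/mol with zero-point energy: a correction of +4.5 kcal/mol. Zero-point energy is what vibrations hold even at absolute zero; where two molecules join, part of their translation and rotation turns into new vibrations, which add to the product side's zero-point energy. Whatever the class, over 22,029 computed steps in which two molecules become one, the largest with 28 non-hydrogen atoms, around a median of +4.5 kcal/mol, four in five of the corrections lie from +3.4 kcal/mol to +5.6 kcal/mol; where no class is known, add 4.5 kcal/mol to the electronic reaction energy and keep a margin of 1.1 kcal/mol. That margin comes from the classes counted, most of them cycloadditions, and holds less often outside them. For the 479 steps counted in this class alone the correction has a median of +4.5 kcal/mol and spans +3.7 kcal/mol to +5.4 kcal/mol in four cases of five; this step's own correction lies inside that range. The finer rule puts the reaction energy with zero-point energy of a further step of the class at its electronic reaction energy plus 4.5 kcal/mol, margin 0.9 kcal/mol, that range's farthest reach from its median; what the margin covers is the correction's spread, not the error of a reaction energy. For this step the coarser estimate, -42.8 kcal/mol, meets the computed value to the tenth. With the class's median, -47.3 kcal/mol plus 4.5 kcal/mol, the estimate for this step, -42.8 kcal/mol, meets the computed value to the tenth; of the two rules neither lands nearer.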